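The forecaster had the two drawn structures, the list of bonds that change, and the method to be used. It had no energy, no distance and no bond order from the calculation. So the starting point is the drawing alone: `C[CH2:4][C@@H:5](N)[C@H:1](C)[O:8]N>>C[CH2:4][C@H:1](C)[C@@H:5](N)[O:8]N`.

Reading the reactant `C[CH2:4][C@@H:5](N)[C@H:1](C)[O:8]N`, two neighbouring carbons each carry a group that is going to move. C5 bears the amino group and the ethyl group, which is attached through C4. C1 bears a methyl group and the aminooxy group, which is attached through O8. In the product `C[CH2:4][C@H:1](C)[C@@H:5](N)[O:8]N` the ethyl group sits on C1 and the aminooxy group sits on C5. The amino group is still on C5 and the methyl group is still on C1. Four bonds are involved. C5-C4 breaks and C1-C4 forms. C1-O8 breaks and C5-O8 forms. The reacting atoms C1, C4, C5 and O8 make up a ring of four atoms at the transition state.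

The forecaster pictured both groups sliding across the link between C1 and C5 in one motion, and it thought that each would pass through a bridging position with a partial bond to both carbons. The forecaster reasoned that an alkyl group should be a poor bridging group. The forecaster thought that the aminooxy group would bridge with less trouble because the lone pairs on oxygen could help. It reasoned that this group would still have to give up an ordinary single bond to carbon. The forecaster assumed that the amino and methyl groups would steady whichever carbon was losing its partner, so the cost should come out below that of a plain hydrocarbon swap. Even so, the forecaster expected a climb beyond the reach of ordinary heating.

On the look of the transition state, the forecaster argued that the two ends of the step are close relatives and should differ only slightly in energy. It reasoned that the saddle point should therefore be central. For the lengths, the forecaster expected the breaking C5-C4 bond to be stretched, and it expected the forming C5-O8 contact to be the shorter of the two because oxygen is the smaller atom and should bridge more comfortably.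

Now to the optimised structures, geometry first. The ethyl group starts with a C5-C4 distance of 1.53 Å at the reactant end of the path. At the saddle point the same pair of atoms shows a C5-C4 distance of 2.27 Å at the transition state. The forecast of 2.15 Å for C5-C4 came out 0.12 Å too short, which counts as a hit.

The oxygen side comes next. The optimised saddle point has a C5-O8 distance of 2.35 Å, and the finished bond comes to a C5-O8 distance of 1.45 Å at the product end of the path. On that oxygen contact, the blind forecast of 2.00 Å for C5-O8 at the transition state came out 0.35 Å too short.

The other two bonds complete the four-membered ring, with a C1-C4 distance of 2.13 Å and a C1-O8 distance of 2.07 Å.

Distances say where the atoms are; bond orders say how much bonding is left or already made. For what follows, bond orders are Wiberg bond orders in the IAO basis and charges are IAO charges, at B3LYP-D3(BJ)/def2-SVP. For the two breaking bonds, the bond order of C5-C4 at the transition state, 0.26, and that of C1-O8, 0.27, are about the same. For the two forming bonds, the bond order of C5-O8 at the transition state, 0.10, is smaller than that of C1-C4, 0.37. In terms of progress, C5-C4 has made 74% of its change in bond order at the transition state, and C1-O8 has made 72% of its change in bond order. On the forming side, C1-C4 has made 37% of its change in bond order, while C5-O8 has made 9% of its change in bond order. As for the sequence on the way through, along the path C5-C4 changes before C5-O8, and along the path C1-O8 changes before C5-O8. On average the four forming and breaking bonds stand at 48% of their change in bond order at the transition state. Where the saddle point lies between the two ends is the next question: the blind forecast that the transition state would be central holds: this is a central transition state.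

That leaves the energies. A word on conventions: the level is M06-2X/def2-TZVP//B3LYP-D3(BJ)/def2-SVP in the gas phase and the energies are given in electronic energy, unless something else is named; a barrier is counted from the minimum at the reactant end of the path. Between reactant and product the computed difference is a reaction energy of -4.2 kcal/mol in electronic energy between the minima at the two ends of the path at M06-2X/def2-TZVP//B3LYP-D3(BJ)/def2-SVP in the gas phase. For the height of the climb, two other methods are available on the same structures. One of them yields an 87.9 kcal/mol barrier in electronic energy above the minimum at the reactant end of the path at B3LYP-D3(BJ)/def2-SVP in the gas phase. Another yields a 93.7 kcal/mol barrier in electronic energy above the minimum at the reactant end of the path at ωB97M-V/def2-TZVP//B3LYP-D3(BJ)/def2-SVP in the gas phase. The swap of the ethyl and aminooxy groups finally comes with a 94.6 kcal/mol barrier in electronic energy above the minimum at the reactant end of the path at M06-2X/def2-TZVP//B3LYP-D3(BJ)/def2-SVP in the gas phase. The blind forecast of 62.0 kcal/mol for the barrier in electronic energy above the minimum at the reactant end of the path at M06-2X/def2-TZVP//B3LYP-D3(BJ)/def2-SVP in the gas phase came out 32.6 kcal/mol too low.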